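`C[N+:1](=[CH2:4])[CH2-:8].C[CH:3]=[CH2:9]`

Five atoms make the ring in which the bonds change: N1, C4, C9, C3 and C8. I write the step out in full: `C[N+:1](=[CH2:4])[CH2-:8].C[CH:3]=[CH2:9]>>C[N:1]1[CH2:4][CH2:9][C@H:3](C)[CH2:8]1`. As drawn, from left to right, this step is a 1,3-dipolar cycloaddition of an azomethine ylide to an alkene.

I take the left partner. N1 bears a methyl group and a formal positive charge. N1 is double-bonded to C4. N1 is single-bonded to C8, and C8 carries the formal negative charge. So the three atoms C4, N1 and C8 form one side of the ring. Now the right partner. C3 and C9 are joined by a double bond. C3 bears a methyl group, and C9 is a methylene end. That gives the other two ring atoms.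

Now the product as drawn. N1 is neutral and keeps its methyl group. C4 is bonded to C9. C8 is bonded to C3. C3 keeps its methyl group and is a stereocentre. I count the ring: five atoms, all joined by single bonds.

So two bonds must form, C4-C9 and C8-C3. C4-N1 drops to a single bond. C9-C3 drops to a single bond. That settles the bookkeeping. The path I follow is the endo one, with methyl as the reference group.

I need my terms fixed now. By bond order is meant the Wiberg bond order in the IAO basis, by charge the IAO charge. Unless something else is named, an energy here is an electronic energy at B3LYP-D3(BJ)/def2-SVP in the gas phase and a barrier is counted from the complex of the two partners. The path has a single stage.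

Where does the transition state lie? In the calculation, the transition state lies at 31% of the stretch of the path in which the bonds change. I look at the two forming bonds there, C4-C9 and C8-C3. 31% of the way along the stretch of the path in which the bonds change, the electronic energy at B3LYP-D3(BJ)/def2-SVP in the gas phase lies 2.7 kcal/mol above the complex of the two partners; C4-C9 measures 2.50 Å (bond order 0.25), C8-C3 measures 2.47 Å (0.25).

How high is the barrier? The calculation gives a barrier of 2.7 kcal/mol in electronic energy above the complex of the two partners at B3LYP-D3(BJ)/def2-SVP in the gas phase. Beside it stands a barrier of 4.5 kcal/mol in electronic energy above the complex of the two partners at ωB97M-V/def2-TZVP//B3LYP-D3(BJ)/def2-SVP in the gas phase.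

How far have C4-C9 and C8-C3 come on their way at the transition state? Early or late is judged here by the bond orders: on average the two forming bonds have come 23% of their way at the transition state (early under 40%, late over 60%), which makes it early; the place on the way, in per cent of the stretch, is a second measure.

I stay with the same two labels, C4-C9 and C8-C3, and go on along the stretch. 97% of the way along the stretch of the path in which the bonds change, the electronic energy at B3LYP-D3(BJ)/def2-SVP in the gas phase lies 47.7 kcal/mol below the complex of the two partners; C4-C9 measures 1.74 Å (bond order 0.93), C8-C3 measures 1.72 Å (0.92). The point at 97% of that stretch is not the path's end: its energy stands 12.5 kcal/mol above the minimum at the product end of the path. In the calculation, the step has a -60.2 kcal/mol reaction energy in electronic energy between the minima at the two ends of the path at B3LYP-D3(BJ)/def2-SVP in the gas phase.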